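Let us put the step on the board: `O(c1c(cc(F)cc1)/[CH:8]=[N:2]\c1ccc(cc1)F)Cc1cn(CC)nn1.C1[N:6](/[CH:3]=[CH:1]\C)[C@@H](CC1)[C:4](=O)[OH:5]>>[N+:6]1(=[CH:3]\[C@H:1]([C@@H:8]([NH:2]c2ccc(F)cc2)c2c(OCc3nnn(CC)c3)ccc(c2)F)C)/CCC[C@H]1[C:4]([O-:5])=O`. On the left stand two molecules. C8 is the imine carbon. It carries one hydrogen and a benzene ring, and that ring bears a fluorine and, on the ring position next to C8, an oxygen that links through a methylene group to an ethyl triazole. N2 carries a para-fluorophenyl ring. In the partner, C1 carries a methyl group and is double-bonded to C3, and C3 carries N6, the ring nitrogen of the proline. On the ring carbon next to N6 sits the carboxylic acid, with C4 as its carbon and O5 bearing H5. Reading across the arrow, C8-C1 forms, N2-H5 forms and H5-O5 breaks. C3-C1 becomes single, N6-C3 turns into a double bond and C8-N2 drops to a single bond. The product as drawn has a positive charge on N6 and a negative charge on O5.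

What happens here is an addition of a proline enamine to an imine.

What would one expect from these structures? The forecaster reasoned that acid activation of the imine would make the step feasible, because it would avoid separated charges on the two partners. The forecaster judged the imine moderately electrophilic. It thought the methyl group on C1 would do little to weaken the enamine as a nucleophile. The forecaster expected attraction between the two large partners to lower the saddle point. On the energy of reaction, the forecaster argued that exchanging a carbon-nitrogen pi bond for a carbon-carbon sigma bond should be favorable. It expected the charged pair in the product to be costly. The forecaster reasoned that charges lying close together and the new N-H group should recover much of that cost.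

Now we need numbers, and a convention for them: barriers start from the separated molecules, in gas-phase electronic energy, if nothing else is said. Energies and structures were computed with OrbMol v2, a neural network potential.

What do we write beside the saddle point? The saddle point carries a barrier of 9.2 kcal/mol, in electronic energy, above the isolated molecules. The blind forecast of 7.0 kcal/mol for the barrier in electronic energy above the separated molecules proved 2.2 kcal/mol too low. The path started from a single starting conformer.

Next we turn to the kind of energy. In the treatment of low modes after Grimme, each vibration's entropy lies between that of a harmonic oscillator and that of a free rotor, the softer the vibration the closer to the rotor, while zero-point energy and enthalpy stay harmonic. In free energy (1 atm, 298 K, low modes after Grimme), the barrier counted from the separated molecules lies 16.2 kcal/mol above its value in electronic energy. The board now holds a barrier of 25.4 kcal/mol, in free energy, above the isolated molecules.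

Where do we put the zero of the count? The electronic barrier is 13.1 kcal/mol higher from the two partners' complex than from the separated molecules. We write down a barrier of 22.3 kcal/mol, in electronic energy, above the complex of both partners. Beside it goes a barrier of 23.2 kcal/mol, in free energy, above the complex of both partners.

What of the product side? The step has a reaction energy of -12.7 kcal/mol, in electronic energy, between the isolated, relaxed molecules of both sides. The blind guess of -10.0 kcal/mol for the reaction energy in electronic energy between the separated, relaxed molecules of the two sides was 2.7 kcal/mol too high. It also has a reaction energy of 0.4 kcal/mol, in electronic energy, between the path's two minima (a count that starts at the reactant complex). The potential aims to copy ωB97M-V in def2-TZVPD. To match DFT on steps of this kind, the energy of the saddle point was lowered by three tenths of a kcal/mol.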